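What happens to the bonds of this chlorinated ring when it comes apart, atom by atom?

Begin with the groups on the reacting atoms, as the drawing shows them: `Cl[C:5]1=[CH:8][C:9](=[O:6])[C:2](=[O:1])[O:3]1>>Cl[C:5]([CH:8]=[C:9]=[O:6])=[O:3].[C-:2]#[O+:1]`. As drawn, from left to right, this step is a loss of carbon monoxide from a furan-2,3-dione to an alpha-oxoketene.

The reactant is a five-membered ring made of C5, C8, C9, C2 and O3. C5 bears the chlorine atom, and it is joined to C8 by the one carbon-carbon double bond of the ring. C8 bears the single hydrogen of the molecule. C9 and C2 are neighbours, and each bears a carbonyl oxygen outside the ring: O6 on C9 and O1 on C2. O3 is the ring oxygen, bonded to C5 on one side and to C2 on the other. The neighbours of C2 are O1, O3 and C9.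

Two bonds break, O3-C2 and C2-C9, and both belong to C2. No bond forms between atoms that were apart. C2 goes off with O1 as carbon monoxide, and C2-O1 ends as a triple bond, with a formal negative charge on C2 and a formal positive charge on O1. The ring is gone. In the open chain that remains, O3-C5 rises to a double bond, C8-C5 drops to a single bond and C9-C8 rises to a double bond. C5 now bears the chlorine atom, doubly bonded O3 and C8. C9 now bears two double bonds, one to C8 and one to O6, as the ketene end of the chain.

Counted from the reactant at its lowest located minimum: electronic energies, gas phase, geometries from B3LYP-D3(BJ)/def2-SVP throughout. This step's barrier is 19.2 kcal/mol at M06-2X/def2-TZVP and 18.4 kcal/mol at ωB97M-V/def2-TZVP: it moves by -0.8 kcal/mol. For that change the class's median is -1.0 kcal/mol over 219 steps computed alike; eight of ten lie between -1.5 kcal/mol and -0.4 kcal/mol; this step lies inside that span. For a next step of this class computed alike: add the class's median to the barrier at M06-2X/def2-TZVP and allow for 0.6 kcal/mol: so near the sum came to the barrier at ωB97M-V/def2-TZVP in eight of ten or more of these steps. This step's own sum, 18.2 kcal/mol, misses its barrier at ωB97M-V/def2-TZVP by 0.2 kcal/mol: within the allowance.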